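`CC(=O)N(C)c1cccc([C:5]2=[CH:8][C:9](=[O:2])[C:3](=[O:1])[O:6]2)c1`

O6-C3 and C3-C9 are the two bonds at issue in `CC(=O)N(C)c1cccc([C:5]2=[CH:8][C:9](=[O:2])[C:3](=[O:1])[O:6]2)c1>>CC(=O)N(C)c1cccc([C:5]([CH:8]=[C:9]=[O:2])=[O:6])c1.[C-:3]#[O+:1]`: which bonds have to be made, and which broken?

The step drawn here, read from left to right, is a loss of carbon monoxide from a furan-2,3-dione to an alpha-oxoketene. O6-C3 and C3-C9 both break. Nothing new is joined: every bond in the products links atoms that were already neighbours in the reactant.

What stands at these atoms in the reactant? A five-membered ring of C5, C8, C9, C3 and O6. O6 is the ring oxygen, joined to C5 and C3. C3 and C9 are neighbouring ring carbons, and each carries a carbonyl oxygen: O1 on C3, O2 on C9. C8 bears one hydrogen and is double-bonded to C5. C5 carries a benzene ring. At the meta position of that benzene ring sits an amide nitrogen with a methyl group and an acetyl group, and these take no part in the step as drawn.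

What happens to the remaining bonds of the reacting atoms? C3 departs with O1 alone, and C3-O1, a double bond in the reactant, becomes the triple bond of carbon monoxide, drawn with a negative charge on C3 and a positive charge on O1. O6-C5 rises to a double bond. C8-C5 drops to a single bond. C9-C8 rises to a double bond. C9-O2 is drawn double on both sides.

What is new in the organic product? An open chain takes the place of the ring: C5 is now a ketone carbon with O6 as its oxygen, and C9 now carries two double bonds, one to C8 and one to O2.

Electronic energies in the gas phase, barriers from the reactant at its lowest located minimum; both levels on geometries from B3LYP-D3(BJ)/def2-SVP. 28.5 kcal/mol at B3LYP-D3(BJ)/def2-SVP, 25.4 kcal/mol at B3LYP-D3(BJ)/def2-TZVP: this step's barrier moves by -3.1 kcal/mol between the two. Of its class 219 steps are computed alike: for them that move has a median of -3.4 kcal/mol, and eight of ten lie between -4.3 kcal/mol and -2.9 kcal/mol: this step lies inside that span. A next step of this class computed alike: its barrier at B3LYP-D3(BJ)/def2-SVP plus the class's median, give or take 0.9 kcal/mol, is what to expect at B3LYP-D3(BJ)/def2-TZVP: it held in eight of ten or more of these steps. Held against this step: the sum, 25.1 kcal/mol, lies 0.3 kcal/mol from the barrier at B3LYP-D3(BJ)/def2-TZVP, 25.4 kcal/mol: inside the allowance.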